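The forecaster could see the two molecules, the bonds that change, the level and the medium; it could see no number of the calculation. What does the drawing offer to anyone who reads it? The reaction as drawn is `C[CH:2]=[N+:4]=[N-:3].C[C:9]#[C:5]c1ccoc1>>C[C@@H:2]1[N:4]=[N:3][C:9](C)=[C:5]1c1ccoc1`. As drawn, from left to right, this step is a 1,3-dipolar cycloaddition of a diazo compound to an alkyne. In that drawing, partner A is `C[CH:2]=[N+:4]=[N-:3]`, which bears C2, N3 and N4, and partner B is `C[C:9]#[C:5]c1ccoc1`, which bears C5 and C9. C2 bears a methyl group, C9 bears another, and C5 bears the furyl ring. Two bonds must form, C2-C5 and N3-C9, and they close a five-membered ring of C2, N4, N3, C9 and C5. C2-N4 drops to a single bond. The triple bond C5-C9 drops to a double bond.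

The forecaster reasoned that C2 would be the electron-rich end of the dipole and that its methyl group would add to this. It argued that C2 should bond to C5 because the furyl ring could accept electron density during the approach, but that reason is mistaken: an acceptor on C5 would make the far carbon, C9, the electrophilic one. N3 was thought to be the weaker partner and should bond to C9 later along the path. The forecaster concluded that C2-C5 would be the shorter of the two distances at the saddle point. The forecaster reasoned that the methyl group on the dipole and the two groups on the alkyne would add some cost, and that the flat furyl ring would have to twist. It expected a further penalty in entropy from bringing two molecules together. The forecaster concluded that these costs would lead to its figure for the barrier in free energy. A strongly exothermic ring closure should give an early transition state with both forming bonds still long.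

What has to be tested, then, is each distance, the place of the saddle point on the path, and the barrier. Is there a single saddle point joining the two sides? Along the path the bonds change in one stage, and the calculation finds a single imaginary frequency of 443i cm-1. How is the motion across it shared out? C2-C5 makes up 60% of the stretching of the two forming bonds in the imaginary mode, and N3-C9 makes up 40% of the stretching of the two forming bonds in the imaginary mode.

How far apart do the reacting ends stand at that point? The optimised structure has a C2-C5 distance of 2.28 Å at the transition state. The forecast of 2.25 Å for C2-C5 turned out 0.03 Å too short, which counts as a hit. At the nitrogen end the same structure has an N3-C9 distance of 2.29 Å. The forecast of 2.45 Å for N3-C9 turned out 0.16 Å too long. What do these distances become in the product? The path ends with a C2-C5 distance of 1.50 Å at the product end of the path and an N3-C9 distance of 1.43 Å.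

How far have the bonds come? That question needs bond orders: by bond order is meant the Wiberg bond order in the IAO basis, by charge the IAO charge, at B3LYP-D3(BJ)/def2-SVP. Among the bonds already present, the saddle point has C2-N4 with a bond order of 1.31 at the transition state, C5-C9 with a bond order of 2.44 and N4-N3 with a bond order of 2.27. In the forming pair, the bond order of C2-C5 at the transition state, 0.28, and that of N3-C9, 0.26, are about the same. C2-C5 stands at 28% of its change in bond order at the transition state, and N3-C9 stands at 23% of its change in bond order. On average the two forming bonds stand at 26% of their change in bond order, with a synchronicity of 0.91 at the transition state. The blind forecast that the transition state would be early holds: the transition state is early.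

Does charge cross between the partners on the way there? Partner A has given up 0.10 e of charge at the transition state, and partner B has taken up 0.10 e of charge at the transition state. Where do the frontier orbitals lie? Partner A has the HOMO of partner A at -5.7 eV at B3LYP-D3(BJ)/def2-SVP and the LUMO of partner A at -1.2 eV at B3LYP-D3(BJ)/def2-SVP. Partner B has the HOMO of partner B at -6.1 eV at B3LYP-D3(BJ)/def2-SVP and the LUMO of partner B at -0.3 eV at B3LYP-D3(BJ)/def2-SVP. Which pairing is the closer one? The gap from the HOMO of partner A to the LUMO of partner B at B3LYP-D3(BJ)/def2-SVP, 5.4 eV, is larger than the gap from the HOMO of partner B to the LUMO of partner A at B3LYP-D3(BJ)/def2-SVP, 4.9 eV.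

Now the energies. Unless the sentence names something else, read every energy as free energy (harmonic, 1 atm) at ωB97M-V/def2-TZVP on geometries from B3LYP-D3(BJ)/def2-SVP in the gas phase and every barrier as measured from the separated molecules. What does it cost to bring each molecule to its saddle-point shape? The electronic distortion energy of partner A at B3LYP-D3(BJ)/def2-SVP in the gas phase, 16.9 kcal/mol, is larger than that of partner B, 11.6 kcal/mol. Beside those costs stands an electronic interaction energy of -15.3 kcal/mol between the two distorted partners at the transition state at B3LYP-D3(BJ)/def2-SVP in the gas phase. And the step as a whole, from one side to the other? The calculation gives a -38.7 kcal/mol reaction energy at ωB97M-V/def2-TZVP//B3LYP-D3(BJ)/def2-SVP in the gas phase, in free energy (harmonic, 1 atm), between the separate, relaxed molecules of the two sides.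

That leaves the height of the climb. One measure of it is a barrier of 13.3 kcal/mol at B3LYP-D3(BJ)/def2-SVP in the gas phase, in electronic energy, above the separated molecules. The climb in free energy comes out as a barrier of 30.6 kcal/mol at ωB97M-V/def2-TZVP//B3LYP-D3(BJ)/def2-SVP in the gas phase, in free energy (harmonic, 1 atm), above the separated molecules. The blind forecast of 29.0 kcal/mol for the barrier in free energy (harmonic, 1 atm) above the separated molecules at ωB97M-V/def2-TZVP//B3LYP-D3(BJ)/def2-SVP in the gas phase turned out 1.6 kcal/mol too low, which counts as a hit.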